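`O=c1o[c:7](-c2ccccc2)[cH:6][cH:8][cH:9]1.OC[C:5]#[CH:1]>>O=C1O[C@:7]2(c3ccccc3)[CH:6]=[CH:8][C@H:9]1[CH:1]=[C:5]2CO`

`C[c:7]1oc(=O)[cH:9][cH:8][cH:6]1.OC[C:5]#[CH:1]>>C[C@@:7]12OC(=O)[C@@H:9]([CH:8]=[CH:6]1)[CH:1]=[C:5]2CO`

The two reactions drawn here belong to one class: read from left to right, each is a Diels-Alder reaction of a 2-pyrone with an alkyne.

The single change between the two structures is the group on C7: a phenyl ring in the phenyl member, a methyl group in the methyl member. C7 is a ring carbon of the pyrone, whose ring also holds an oxygen atom and a carbonyl carbon. C7 stands next to the ring oxygen, and the carbonyl carbon stands between that oxygen and C9. The four carbons C7, C6, C8 and C9 make up the diene, with C7 and C9 as its ends. The partner in both reactions is one terminal alkyne: C1 carries a hydrogen, and C5 carries a hydroxymethyl group. Two bonds form, C9-C1 and C7-C5, and no bond breaks. The group that varies sits directly on C7, an atom that gains a bond. In the ring, C6-C7 and C9-C8 drop to single bonds and C8-C6 rises to a double bond, while the C1-C5 triple bond becomes a double bond. Each product is a bridged bicyclic lactone with C7 and C9 as bridgeheads, joined by three bridges of two atoms each: the ring oxygen with the carbonyl carbon, C6 with C8, and C1 with C5. The hydroxymethyl group stands on C5, next to the bridgehead C7.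

The kind of energy and the medium stay the same throughout: electronic energy, in the gas phase; two barriers that lie 1.0 kcal/mol or less apart count as too close to call; the energies at both levels rest on the geometries optimised at B3LYP-D3(BJ)/def2-SVP; the zero of both barriers is the separated molecules.

At B3LYP-D3(BJ)/def2-SVP, the phenyl member has a barrier of 17.9 kcal/mol and the methyl member one of 17.9 kcal/mol, alike to the tenth and so too close to call.

For the phenyl member the barrier at ωB97M-V/def2-TZVP is 22.0 kcal/mol, for the methyl member it is 23.1 kcal/mol: the phenyl member has the lower barrier, by 1.1 kcal/mol.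

The phenyl member's barrier moves by +4.1 kcal/mol from B3LYP-D3(BJ)/def2-SVP to ωB97M-V/def2-TZVP, the methyl member's by +5.2 kcal/mol; the methyl member's barrier less the phenyl member's makes a gap of 0.0 kcal/mol before the change and of +1.1 kcal/mol after, a move of 1.1 kcal/mol.

With 533 pairs of 315 reactions of this class counted, barriers move by 4.6 kcal/mol in the median, gaps by 0.6 kcal/mol, each taken without its sign; in eight of ten pairs the gap moves by 1.4 kcal/mol at most; where the gap is called at B3LYP-D3(BJ)/def2-SVP, in 344 pairs, the order holds at ωB97M-V/def2-TZVP in 251, turns in 14 and is too close to call in 79; this pair is among those counted.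

If a further pair of this class is in question, carry the gap over from B3LYP-D3(BJ)/def2-SVP to ωB97M-V/def2-TZVP unchanged and allow 1.4 kcal/mol, which covers eight cases of ten; against a gap's 0.6 kcal/mol, a barrier's own median move is 4.6 kcal/mol: twice as much or more; these numbers are on the change of level alone, not on how true either level is.

Worked on this pair: a move of 1.1 kcal/mol, within the allowance of 1.4 kcal/mol; too close to call at B3LYP-D3(BJ)/def2-SVP, the pair's order is called at ωB97M-V/def2-TZVP: the phenyl member has the lower barrier.

How often such an estimate holds was counted on some computed cases of the class; for further cases it may hold less often.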